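`C[c:4]1[cH:8][cH:5]c(=O)o[cH:7]1.CC(C)(C)[C:2]#[CH:9]`

Notes to self on what "the barrier" means for this step. In the ring, C5 sits next to the carbonyl carbon and C7 next to the ring oxygen. C4, beside C7, carries the methyl group, and C8 carries only hydrogen. On the alkyne, C2 carries the tert-butyl group and C9 only hydrogen.

The step as drawn: `C[c:4]1[cH:8][cH:5]c(=O)o[cH:7]1.CC(C)(C)[C:2]#[CH:9]>>CC(C)(C)[C:2]1=[CH:9][C@@H:5]2C(=O)O[C@H:7]1[C:4](C)=[CH:8]2`. The step drawn here, read from left to right, is a Diels-Alder reaction of a 2-pyrone with an alkyne.

Reading the drawing, C5-C9 forms and C7-C2 forms. C8-C4 rises to a double bond, C5-C8 and C4-C7 drop to single bonds, and C9-C2 goes from triple to double.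

From the structures one would expect the ring to give up some delocalization, at a small cost on the way up. The forecaster reasoned that the ester group should make the ring electron-poor, and that this would help with an alkyl alkyne. The forecaster judged the electronic match with an unactivated alkyne to be only fair. The forecaster expected the tert-butyl group on C2 to press on the ester bridge next to C7 and raise the barrier slightly.

Then the overall energy. The forecaster reasoned that trading the alkyne and the ring double bonds for new sigma bonds should release a lot. It expected part of that gain to go back to the lost ring delocalization and the bent ester bridge. The forecaster expected a clearly negative reaction energy trimmed by those costs.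

Now to actual energies. The level is ωB97M-V/def2-TZVP//B3LYP-D3(BJ)/def2-SVP in the gas phase and the energies are given in electronic energy, unless something else is named; a barrier is counted from the separated molecules. The calculation finds a 23.7 kcal/mol barrier in electronic energy above the separated molecules at ωB97M-V/def2-TZVP//B3LYP-D3(BJ)/def2-SVP in the gas phase for this saddle point. On that height, the blind forecast of 28.0 kcal/mol for the barrier in electronic energy above the separated molecules at ωB97M-V/def2-TZVP//B3LYP-D3(BJ)/def2-SVP in the gas phase was 4.3 kcal/mol too high.

The other starting point is the complex of the two molecules. The same saddle point carries a 27.5 kcal/mol barrier in electronic energy above the complex of the two partners at ωB97M-V/def2-TZVP//B3LYP-D3(BJ)/def2-SVP in the gas phase. How far apart do the two zeros lie? Counted from the complex of the two partners the barrier in electronic energy at B3LYP-D3(BJ)/def2-SVP in the gas phase is 5.2 kcal/mol higher than counted from the separated molecules. One caution: in a basis of this size each partner borrows the other's basis functions once the two are close, which lowers the complex and the transition state by a few kcal/mol against the separated molecules (basis-set superposition).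

Next, the level of theory, with the geometries kept as they are. With the saddle point and the minima on both sides kept as optimised at B3LYP-D3(BJ)/def2-SVP, the barrier in electronic energy above the separated molecules in the gas phase comes to 19.7 kcal/mol at B3LYP-D3(BJ)/def2-SVP, 24.3 kcal/mol at M06-2X/def2-TZVP, 23.0 kcal/mol at ωB97X-D/def2-SVP, 26.1 kcal/mol at ωB97X-D/def2-TZVP and 23.7 kcal/mol at ωB97M-V/def2-TZVP. Shift by shift, going from B3LYP-D3(BJ)/def2-SVP to M06-2X/def2-TZVP//B3LYP-D3(BJ)/def2-SVP, in electronic energy in the gas phase, raises the barrier, counted from the separated molecules, by 4.6 kcal/mol. In the same way, going from B3LYP-D3(BJ)/def2-SVP to ωB97X-D/def2-SVP//B3LYP-D3(BJ)/def2-SVP, in electronic energy in the gas phase, raises the barrier, counted from the separated molecules, by 3.3 kcal/mol, and going from B3LYP-D3(BJ)/def2-SVP to ωB97X-D/def2-TZVP//B3LYP-D3(BJ)/def2-SVP, in electronic energy in the gas phase, raises the barrier, counted from the separated molecules, by 6.4 kcal/mol.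

Last, where the step leads. The step shows a reaction energy in electronic energy between the minima at the two ends of the path at B3LYP-D3(BJ)/def2-SVP in the gas phase that comes to -33.9 kcal/mol. It also shows a reaction energy in electronic energy between the minima at the two ends of the path at ωB97M-V/def2-TZVP//B3LYP-D3(BJ)/def2-SVP in the gas phase that comes to -37.4 kcal/mol. It reaches a reaction energy in electronic energy between the separate, relaxed molecules of the two sides at ωB97M-V/def2-TZVP//B3LYP-D3(BJ)/def2-SVP in the gas phase that comes to -41.2 kcal/mol. The blind forecast of -24.0 kcal/mol for the reaction energy in electronic energy between the separate, relaxed molecules of the two sides at ωB97M-V/def2-TZVP//B3LYP-D3(BJ)/def2-SVP in the gas phase was 17.2 kcal/mol too high.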